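How high is the barrier to joining these two molecules into one ring, and what do the bonds look like at its top? The reaction as drawn is `COC(=O)C[N+:7](=[CH2:3])[O-:4].C/[CH:9]=[CH:2]\CC#N>>COC(=O)C[N:7]1[CH2:3][C@H:2](CC#N)[C@H:9](C)[O:4]1`.

As drawn, from left to right, this step is a 1,3-dipolar cycloaddition of a nitrone to an alkene.

Partner A is `[CH2:3]=[N+:7]([O-:4])CC(=O)OC`, which bears C3, O4 and N7, and partner B is `C/[CH:9]=[CH:2]\CC#N`, which bears C2 and C9. Partner A has C3 double-bonded to N7, with a formal positive charge on N7 and a formal negative charge on O4. N7 also carries a methylene group that leads to the methyl ester. In partner B, C2 and C9 share the double bond: C9 bears a methyl group, and C2 bears a methylene group that carries the cyano group.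

The product holds a five-membered ring. Two bonds form, C3-C2 and O4-C9. C3-N7 drops to a single bond. C2-C9 drops to a single bond.

What has to be known next is the geometry at the saddle point. At the transition state the reacting atoms form a ring of five atoms, in the endo shape, with methyl as the reference group. The optimised structure has C3-C2 at 2.18 Å and O4-C9 at 2.08 Å at the transition state. The path ends with C3-C2 at 1.54 Å at the product end of the path and O4-C9 at 1.41 Å.

Lengths alone leave open how much bonding is present. The charges are IAO charges and the bond orders are of Wiberg's kind, in the IAO basis, at B3LYP-D3(BJ)/def2-SVP. C3-C2 stands at 42% of its change in bond order at the transition state, and O4-C9 stands at 38% of its change in bond order. Has either new bond come further than the other? At the transition state, C3-C2 and O4-C9 are about equally far along, with a synchronicity of 0.95 at the transition state.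

And the bonds that lose order? The saddle point has a bond order of 1.35 for C3-N7 at the transition state, a bond order of 1.46 for C2-C9 and a bond order of 1.21 for N7-O4.

Where does this point lie between the two ends? The two forming bonds have made 40% of their change in bond order on average, and this is an early transition state. In how many stages do these changes come? Along the path the bonds change in one stage.

What motion carries the system across the top? The calculation finds a single imaginary frequency of 421i cm-1, and of the stretching of the two forming bonds in the imaginary mode, C3-C2 makes up 61%.

Which partner gives electrons to the other? The frontier orbitals offer one measure: the gap from the HOMO of partner B to the LUMO of partner A at B3LYP-D3(BJ)/def2-SVP, 6.5 eV, is larger than the gap from the HOMO of partner A to the LUMO of partner B at B3LYP-D3(BJ)/def2-SVP, 6.1 eV. The charges offer a second, with a net charge of -0.01 e on partner A at the transition state and a net charge of 0.01 e on partner B at the transition state.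

That leaves the energies, and a sceptic asks what they are counted against. Here the level is ωB97M-V/def2-TZVP//B3LYP-D3(BJ)/def2-SVP in the gas phase, energies are told in enthalpy and a barrier is measured from the complex of the two partners, save where something else is named. The climb to the saddle point comes out as a 19.3 kcal/mol barrier at ωB97M-V/def2-TZVP//B3LYP-D3(BJ)/def2-SVP in the gas phase, in enthalpy, above the complex of the two partners. Where does the step end? The ring closes with a reaction energy of -28.5 kcal/mol at ωB97M-V/def2-TZVP//B3LYP-D3(BJ)/def2-SVP in the gas phase, in enthalpy, between the minima at the two ends of the path.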